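Look at the groups around the reacting atoms in this reaction: `C[SiH:6](C)[C@H:1]1[CH:5]=[CH:9][CH:2]=[C:4]1c1cc(F)cc(F)c1>>C[SiH:6](C)[C@@H:5]1[CH:1]=[C:4](c2cc(F)cc(F)c2)[CH:2]=[CH:9]1`. You have a five-membered carbon ring, and on the left side one ring atom, C1, is saturated. What sits on C1? A hydrogen and the dimethylsilyl group, whose silicon is Si6 and which carries two methyl groups and a hydrogen of its own. What sits next to C1? On one side stands C4, which bears the difluorophenyl group, a phenyl ring with two fluorine atoms. On the other side stands C5, which bears a hydrogen. The remaining ring atoms, C9 and C2, each bear a hydrogen and link C5 to C4. As drawn, the double bonds of the ring are C5-C9 and C2-C4, and C9-C2 joins them as a single bond.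

Now read the right side. Where has the silicon gone? To C5, the neighbour that bears a hydrogen. C5 is now the saturated ring atom, with its hydrogen and the dimethylsilyl group, and C1 is a ring carbon with one hydrogen. The difluorophenyl group is still on C4, and C1 now lies between C4 and C5. So the silyl group has shifted by one ring position, from a carbon to its direct neighbour.

Which bonds does that take? Si6-C5 forms and Si6-C1 breaks. The ring then sorts out its double bonds around the new saturated carbon. C1-C4 rises to a double bond. C9-C2 rises to a double bond. C5-C9 drops to a single bond. C2-C4 drops to a single bond. How high is the barrier for this shift?

No structure was relaxed in a solvent: each number there rests on single points at the gas-phase geometries and is set against the gas phase; energies are electronic, at B3LYP-D3(BJ)/def2-SVP, the barrier counted from the minimum at the reactant end of the path; 0.5 kcal/mol or less counts as about the same. For this shift of the silyl group the calculation gives a barrier of 14.7 kcal/mol in the gas phase. In acetonitrile the conductor-like model lowers the barrier by 0.7 kcal/mol and SMD lowers it by 1.0 kcal/mol. In toluene the conductor-like model lowers the barrier by 0.4 kcal/mol and SMD lowers it by 0.6 kcal/mol: the first counts as about the same as in the gas phase. In the conductor-like model the barrier comes out about the same in acetonitrile and in toluene: 0.3 kcal/mol apart. By charge is meant the IAO charge. The labelled atoms are Si6, the silicon of the dimethylsilyl group, and the ring carbons C1, C2, C4, C5 and C9, and at them Si6-C5 forms, Si6-C1 breaks, C1-C4 rises to a double bond, C9-C2 rises to a double bond, C5-C9 drops to a single bond and C2-C4 drops to a single bond. At the transition state the labelled atoms bear about as much charge, signs aside, as at the reactant end of the path. In every 100 steps computed alike whose labelled atoms bear about as much charge, signs aside, at the transition state, acetonitrile in the conductor-like model lowers the barrier in 46, raises it in 18 and leaves it about the same in 36: this step belongs to the 46 with the lower barrier; in SMD acetonitrile lowers this step's barrier.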